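Two reactions to compare: `C[C:2]#[CH:7].C1CCC([S:1][OH:6])C1>>C[C:2](=[CH2:7])[S@:1](C1CCCC1)=[O:6]` and `C[C:2]#[CH:7].c1cncc([S:1][OH:6])c1>>C[C:2](=[CH2:7])[S@@:1](c1cccnc1)=[O:6]`.

The two reactions shown share their class: either one, taken from left to right as drawn, is a syn addition of a sulfenic acid to an alkyne over five centres, giving the vinyl sulfoxide.

Same in both, the cyclopentyl member and the 3-pyridyl member: the left-hand side holds the same alkyne, propyne, with C2 carrying the methyl group and C7 the terminal hydrogen, plus a sulfenic acid, where S1 carries O6 and O6 carries H6. The right-hand side is one molecule in each member, a vinyl sulfoxide, and its C7 is a methylene end. Two bonds are new on the right-hand side: C7-H6 and C2-S1. One is gone: O6-H6. C7-C2, triple on the left-hand side, is a double bond on the right-hand side, and the sulfur-oxygen bond, single on the left-hand side, is drawn double on the right-hand side. The changed group is the one on S1. In the cyclopentyl member it is a saturated five-membered carbon ring; in the 3-pyridyl member it is a six-membered ring with one nitrogen, joined through a ring carbon that has one ring carbon between it and that nitrogen. On both sides of each reaction the group sits directly on S1, one of the atoms whose bonds change.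

The reaction energies compared are electronic ones, for the gas phase; reaction energies are ranked with their signs, the more negative being the lower, and not ranked at 1.0 kcal/mol or less apart; a reaction energy is, for both members, the difference between the separate, relaxed molecules of the two sides, left-hand side subtracted from right-hand side; reactants and products keep the structures optimised at B3LYP-D3(BJ)/def2-SVP, at whichever level their energy is computed.

The cyclopentyl member has a reaction energy of -20.1 kcal/mol at B3LYP/def2-SVP, the 3-pyridyl member one of -16.9 kcal/mol: the cyclopentyl member is lower in reaction energy by 3.2 kcal/mol.

For the reaction energy at B3LYP-D3(BJ)/def2-SVP the calculation returns -27.5 kcal/mol for the cyclopentyl member and -24.3 kcal/mol for the 3-pyridyl member: a difference of 3.2 kcal/mol, and the cyclopentyl member lies lower.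

On paper, the 3-pyridyl member's reaction forwards and the cyclopentyl member's backwards add up to an exchange, whose energy is the 3-pyridyl member's reaction energy less the cyclopentyl member's.

From B3LYP/def2-SVP to B3LYP-D3(BJ)/def2-SVP, -7.4 kcal/mol is the shift of the cyclopentyl member's reaction energy and -7.4 kcal/mol that of the 3-pyridyl member's: the difference stays at +3.2 kcal/mol, the same to the tenth.

In this class, where 217 pairs of 172 reactions are counted, the median shift of a reaction energy is 6.9 kcal/mol in size, the median change of a difference 0.4 kcal/mol; eight in ten differences change by 0.9 kcal/mol or less; for the 141 pairs that can be ranked at B3LYP/def2-SVP, the ranking at B3LYP-D3(BJ)/def2-SVP is the same in 129, reversed in none and too close to call in 12; this pair is part of that count.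

Given a further pair from this class, take the difference at B3LYP-D3(BJ)/def2-SVP to be its value at B3LYP/def2-SVP: within 0.9 kcal/mol of that value eight times out of ten; of the 141 ranked pairs the ranking survives in 129; one reaction energy alone shifts by 6.9 kcal/mol in the median, at least double the 0.4 kcal/mol of a difference; what is measured is the change of level, not the error of either level.

In this pair the difference is the same to the tenth at both settings, within the rule's 0.9 kcal/mol; at B3LYP/def2-SVP as at B3LYP-D3(BJ)/def2-SVP, the lower reaction energy belongs to the cyclopentyl member.

How often such an estimate holds was counted on some computed cases of the class; for further cases it may hold less often.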